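`COC(=O)[C:7]#[N+:5][N-:4]C.N#C[C:1](C#N)=[CH2:6]`

The bonds to account for are C7-C1 and N4-C6, which have to be made, and C7-N5 and C1-C6, which each give up one bond, all in this drawn reaction: `COC(=O)[C:7]#[N+:5][N-:4]C.N#C[C:1](C#N)=[CH2:6]>>COC(=O)[C:7]1=[N:5][N:4](C)[CH2:6][C:1]1(C#N)C#N`. As drawn, from left to right, this step is a 1,3-dipolar cycloaddition of a nitrile imine to an alkene.

Take the left-hand molecule. Its reacting atoms form a chain of three, C7, N5 and N4. C7 carries a methyl ester group and has a triple bond to N5. N5 carries the formal plus charge and is bound to C7 and N4, with no further group. N4 carries the formal minus charge and one methyl group. The right-hand molecule is an alkene with all its substituents on one end: C1 carries two cyano groups, and C6 is a bare methylene end with two hydrogens. Each molecule offers two reacting ends: C7 and N4 on one side, C1 and C6 on the other. The pairing in the drawing is C7 with C1, the carbon bearing the ester to the carbon bearing the two cyano groups, and N4 with C6, the methylated nitrogen to the methylene carbon. The C1-C6 double bond drops to a single bond, and C7-N5 drops from a triple bond to a double bond. No atom leaves and no hydrogen shifts; every atom of both molecules ends up in one product. That product has a new five-membered ring of C7, N5, N4, C6 and C1, with both formal charges gone. C7 keeps its ester and now has a double bond to N5, N4 keeps its methyl group, and C1 is now a quaternary carbon holding both cyano groups.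

On geometries from B3LYP-D3(BJ)/def2-SVP throughout: electronic energies in the gas phase, with barriers from the complex of the two partners. Counted from the separated molecules this step's barrier at M06-2X/def2-TZVP is 2.7 kcal/mol: the two first bind to a complex 6.2 kcal/mol below them, and it is from that complex that the climb to the saddle point starts; so the barriers here count from it. At M06-2X/def2-TZVP this step's barrier is 8.9 kcal/mol, at ωB97M-V/def2-TZVP 8.0 kcal/mol: a move by -0.9 kcal/mol. Over 285 steps of the class, computed alike, that change has a median of -1.0 kcal/mol; its middle eight tenths run from -1.4 kcal/mol to -0.5 kcal/mol: this step lies inside that span. In eight of ten or more of these steps the class's median, added to the barrier at M06-2X/def2-TZVP, gave the barrier at ωB97M-V/def2-TZVP to within 0.5 kcal/mol: on a next step of the class computed alike allow for that much. For this step too the sum came within the allowance: 7.9 kcal/mol, 0.1 kcal/mol from its barrier at ωB97M-V/def2-TZVP; taken as it is, the barrier at M06-2X/def2-TZVP misses that at ωB97M-V/def2-TZVP by 0.9 kcal/mol; this step is itself among the 285 steps counted.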